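On seeing the structures, the forecaster thought of a fragmentation through a cramped ring. The step itself is quickly read off the drawing. The reactant is `CNNC(C)(C)CO`, written with labels as `C[NH:6][NH:9][C:8](C)(C)[CH2:3]O`. N6 carries H6 and is bonded to N9, N9 is bonded to C8, and C8 carries two methyl groups and the methylene carbon C3, which bears the hydroxyl group. Between reactant and products, N6-H6 breaks, C8-C3 breaks and C3-H6 forms. That gives methanol, `[CH3:3]O`, and a charged-as-drawn partner, `C/[N:6]=[NH+:9]\[C-:8](C)C`, with a formal plus on N9 and a formal minus on C8. The reacting atoms H6, N6, N9, C8 and C3 form a ring of five atoms at the transition state.

The forecaster reasoned that nothing in the reactant was prepared for this change. It thought of the bond from nitrogen to hydrogen as ordinary and of the breaking carbon-carbon bond as a plain single bond between saturated carbons. It reasoned that the hydroxyl group would give no help, since it stood outside the ring of reacting atoms. The forecaster judged that the product pair would lie high in energy, being a neutral alcohol next to a dipole with separated charges. The forecaster inferred that the charges would appear only once the carbon-carbon bond was largely gone. The transition state should therefore look like the products and be late. It expected the carbon-carbon bond to be much stretched there, and it expected the hydrogen to sit a long distance from nitrogen. The barrier was expected to be large.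

The energies are electronic energies at B3LYP-D3/TZVP in the gas phase, each side as the set optimised it, each molecule on its own: the energies and the saddle point come from the RGD1 data set, which assigned the saddle point to this reaction with a trained classifier and reports no path followed from it at a DFT level. Ours are the bond orders (Wiberg, IAO basis) and the IAO charges, at B3LYP-D3(BJ)/def2-SVP on the set's geometries.

The carbon-carbon bond comes up to begin with, and the optimised saddle point has a C8-C3 distance of 2.71 Å at the transition state. The forecast of 2.20 Å for C8-C3 came out 0.51 Å too short. The hydrogen is the next thing to look at, where the same structure shows an N6-H6 distance of 1.22 Å. For this bond, the forecast of 1.40 Å for N6-H6 came out 0.18 Å too long. On the other side of H6 the geometry has a C3-H6 distance of 1.50 Å.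

The bond orders say how far each bond has changed. For the two breaking bonds: C8-C3 has made 72% of its change in bond order, and N6-H6 has made 42% of its change in bond order. For the forming bond, C3-H6 has made 43% of its change in bond order. Over all of them, the three forming and breaking bonds have made 52% of their change in bond order on average. On the look of the transition state: the blind forecast that the transition state would be late does not hold: the saddle point is central.

Now the energies. The products come out with a reaction energy that comes to 40.3 kcal/mol. For the back reaction there is a reverse barrier above the separate products that comes to 35.0 kcal/mol. In the forward direction the calculation finds a barrier of 75.3 kcal/mol above the reactant. Against that number, the blind forecast of 55.0 kcal/mol for the barrier came out 20.3 kcal/mol too low.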